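A: Begin with what the forecaster could see. It had the reactant `CC(C)=C(O)CN=C=O`, the product `CC1(C)C(=O)N2CC21O`, the list of bonds that change, the level and the medium. It saw no number of the calculation.

B: Then read me the structures as drawn.

A: With labels the step is `C[C:7](C)=[C:8](O)C[N:9]=[C:6]=O>>C[C:7]1(C)[C:6](=O)[N:9]2C[C:8]21O`. C7 carries two methyl groups and is double-bonded to C8, which carries the hydroxyl group. A methylene group links C8 to N9, and N9 belongs to the isocyanate group, whose carbon is C6.

B: Which bonds must change?

A: C7-C6 forms and C8-N9 forms. The four reacting atoms make a ring of four. The methylene group, C8 and N9 close a ring of three atoms in the same step, so the product has two small rings sharing the C8-N9 edge.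

B: How did the forecaster go on from there?

A: The forecaster reasoned that C7 would be the nucleophilic end of the alkene. It thought C6 should be the electrophilic partner, since oxygen and nitrogen flank it. The forecaster expected C7-C6 to run ahead at the transition state, and it expected C8-N9 to be the longer of the two contacts there.

B: And the position on the path?

A: The forecaster argued that the two small rings should make the product costly. It expected a transition state on the late side for that reason.

B: The height?

A: The forecaster judged that a thermal closure of a four-membered ring of this type should carry a high electronic cost of its own. It expected the two developing rings to add to that cost.

B: Now the calculation. What does the saddle point look like?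

A: The calculation gives 1.64 Å for C7-C6 and 2.17 Å for C8-N9 at the transition state. For reference it gives a C7-C6 distance of 1.54 Å at the product end of the path and a C8-N9 distance of 1.53 Å. The saddle point has a single imaginary frequency of 210i cm-1.

B: Lengths are one thing. How far have the bonds changed?

A: A convention comes in here: bond orders are Wiberg bond orders in the IAO basis and charges are IAO charges, at B3LYP-D3(BJ)/def2-SVP. The calculation finds that the bond order of C8-N9 at the transition state, 0.21, is smaller than that of C7-C6, 0.74. In terms of progress, C7-C6 has covered 82% of the way to its product bond order at the transition state, and C8-N9 has covered 24% of the way to its product bond order.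

B: What of the two bonds that were double in the reactant?

A: The calculation gives C8-C7 with a bond order of 1.06 at the transition state and N9-C6 with a bond order of 1.39.

B: Do the charges move?

A: At the start the calculation has C8 with a charge of 0.17 e at the reactant end of the path and N9 with a charge of -0.33 e. At the saddle point it has C8 with a charge of 0.36 e at the transition state and N9 with a charge of -0.44 e.

B: And averaged over both new bonds?

A: By the calculation, the two forming bonds have made 53% of their change in bond order on average.

B: Then the energies. How are they counted?

A: In what follows, energies are given in electronic energy at ωB97M-V/def2-TZVP//B3LYP-D3(BJ)/def2-SVP in the gas phase, unless something else is named, and a barrier is counted from the minimum at the reactant end of the path. The calculation gives a barrier of 39.0 kcal/mol in electronic energy above the minimum at the reactant end of the path at ωB97M-V/def2-TZVP//B3LYP-D3(BJ)/def2-SVP in the gas phase. For the whole step it gives a reaction energy of 26.1 kcal/mol in electronic energy between the minima at the two ends of the path at ωB97M-V/def2-TZVP//B3LYP-D3(BJ)/def2-SVP in the gas phase.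

B: Go through the items one by one. The carbon-carbon contact?

A: On C7-C6: the blind forecast of 2.05 Å for C7-C6 at the transition state came out 0.41 Å too long.

B: The carbon-nitrogen contact?

A: On C8-N9: the forecast of 2.35 Å for C8-N9 came out 0.18 Å too long.

B: The position of the saddle point?

A: On the position: the blind forecast that the transition state would be late does not hold: the transition state is central.

B: And the height?

A: On the barrier: the blind forecast of 38.0 kcal/mol for the barrier in electronic energy above the minimum at the reactant end of the path at ωB97M-V/def2-TZVP//B3LYP-D3(BJ)/def2-SVP in the gas phase came out 1.0 kcal/mol too low, which counts as a hit.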